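`CC(C)[C:7]#[N+:1][O-:4].CS/[CH:8]=[CH:2]/C`

Before any number is quoted, what has to happen to the bonds? C7-C2 forms and O4-C8 forms. These two new bonds join `CC(C)[C:7]#[N+:1][O-:4]` to `C/[CH:2]=[CH:8]/SC` and give `CS[C@@H:8]1[O:4][N:1]=[C:7](C(C)C)[C@H:2]1C`. In the drawn structures C7-N1 drops to a double bond and C2-C8 drops to a single bond. The reacting atoms C7, N1, O4, C8 and C2 form a ring of five atoms at the transition state. C8 bears the methylthio group and C2 a methyl group, while C7 bears the isopropyl group.

How high is the barrier of this step? That question cannot be answered until it is said what is being counted, and from where. The convention comes first: energies are given in electronic energy at ωB97M-V/def2-TZVP//B3LYP-D3(BJ)/def2-SVP in the gas phase, unless something else is named, and a barrier is counted from the separated molecules. On these terms the calculation gives a barrier of 12.3 kcal/mol in electronic energy above the separated molecules at ωB97M-V/def2-TZVP//B3LYP-D3(BJ)/def2-SVP in the gas phase.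

Is the separated pair the only possible starting point? Two molecules that meet can form a complex, and the count can begin there. For the same saddle point the calculation then finds a barrier of 19.0 kcal/mol in electronic energy above the complex of the two partners at ωB97M-V/def2-TZVP//B3LYP-D3(BJ)/def2-SVP in the gas phase. How far apart do the two zeros lie at the level of the geometry itself? There, counted from the complex of the two partners the barrier in electronic energy at B3LYP-D3(BJ)/def2-SVP in the gas phase is 9.6 kcal/mol higher than counted from the separated molecules. One caution: in a basis of this size each partner borrows the other's basis functions once the two are close, which lowers the complex and the transition state by a few kcal/mol against the separated molecules (basis-set superposition).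

What does the number depend on once the zero is fixed and the geometries are kept as they are? The remaining choice is the level at which the energy is evaluated. Side by side, the barrier in electronic energy above the separated molecules in the gas phase, always with the saddle point and the minima on both sides as optimised at B3LYP-D3(BJ)/def2-SVP, comes to 6.6 kcal/mol at B3LYP-D3(BJ)/def2-SVP, 14.4 kcal/mol at B3LYP/6-31G(d), 12.0 kcal/mol at ωB97X-D/6-311+G(d,p) and 12.3 kcal/mol at ωB97M-V/def2-TZVP. What is each shift against the geometry's own level? For one of them, set against B3LYP-D3(BJ)/def2-SVP, B3LYP/6-31G(d)//B3LYP-D3(BJ)/def2-SVP raises the barrier, counted from the separated molecules, by 7.8 kcal/mol, both in electronic energy in the gas phase. For another, set against B3LYP-D3(BJ)/def2-SVP, ωB97X-D/6-311+G(d,p)//B3LYP-D3(BJ)/def2-SVP raises the barrier, counted from the separated molecules, by 5.5 kcal/mol, both in electronic energy in the gas phase.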